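Which bonds have to be made and broken, named by their atom labels, in `C[C:5]#[N+:2][CH2-:6].C[C:9](C1CCC1)=[CH2:3]>>C[C:5]1=[N:2][CH2:6][CH2:3][C@@:9]1(C)C1CCC1`?

As drawn, from left to right, this step is a 1,3-dipolar cycloaddition of a nitrile ylide to an alkene.

Two bonds form: C5-C9 and C6-C3. C9-C3, the double bond of the alkene, drops to a single bond. No bond breaks outright.

What are the two molecules at these atoms? The ylide is a chain of three atoms with a methyl group on C5. C5 is joined to N2 by a triple bond, N2 carries the formal plus charge, and C6, a methylene end, carries the formal minus charge. In the alkene, C3 is a methylene end with two hydrogens, and C9 bears a methyl group and a cyclobutyl group.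

What does the product look like? It is a ring of five atoms, in the order C5, N2, C6, C3, C9, and it carries no formal charges. The carbon-nitrogen triple bond of the ylide appears there as a double bond. C9 has four different neighbours, namely methyl, cyclobutyl, C5 and C3, and is drawn as one stereocentre.

All barriers rest on electronic energies from B3LYP-D3(BJ)/def2-SVP; a barrier is counted from the separated molecules; a solvent model enters by single points alone, on the geometries optimised in the gas phase. The barrier of this step is 5.1 kcal/mol in the gas phase, 7.0 kcal/mol in a conductor-like polarizable continuum model of acetonitrile: the change of medium shifts the barrier by +1.9 kcal/mol. Among the steps counted for the class, 166 in all, the shift of the barrier has +1.8 kcal/mol as its median and +0.8 kcal/mol to +2.7 kcal/mol as the span of eight in ten; this step belongs to those counted and lies within that span. If a further step of this class is in question, to get the barrier in the conductor-like model of acetonitrile, add 1.8 kcal/mol to the one in the gas phase; the margin that goes with the estimate is 1.0 kcal/mol, the span's greatest distance from the median; the margin is on the shift alone, not on how true the continuum model is; with 1.0 kcal/mol of margin on 1.8 kcal/mol, eight cases of ten share the sign of the shift, while its size runs from +0.8 kcal/mol to +2.7 kcal/mol. Taking this step as the case, 5.1 kcal/mol plus 1.8 kcal/mol is 6.9 kcal/mol; computed in the conductor-like model of acetonitrile, the barrier is 7.0 kcal/mol, so that 0.1 kcal/mol lies between the two, inside the margin; had nothing been added, 1.9 kcal/mol would lie between the two.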